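Question: for the reaction `CC[S-:8].Cc1ccc([CH2:7][Br:2])cc1>>CC[S:8][CH2:7]c1ccc(C)cc1.[Br-:2]`, follow the displacement at C7 along its computed path and say where the transition state lies and what the barrier is.

Start with the structures as drawn. The sulfur partner `CC[S-:8]` is an ethyl chain that ends in S8, and S8 carries the formal negative charge. The carbon partner `Cc1ccc([CH2:7][Br:2])cc1` is a benzene ring with a methyl group on one ring carbon and, on the ring carbon opposite to it, the methylene group C7. C7 holds four single bonds: one to the ring, two to hydrogen atoms, one to Br2. In the products, `CC[S:8][CH2:7]c1ccc(C)cc1` has C7 attached to S8, with the ring and the two hydrogen atoms still on C7, and Br2 is a free anion, `[Br-:2]`. The negative charge is written on S8 on the left of the arrow and on Br2 on the right.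

The bonds that change are therefore two. S8-C7 forms. C7-Br2 breaks. Everything else, the ethyl chain, the ring and its methyl group, is drawn alike on both sides.

Three things are open. Does the exchange at C7 run through one stage or through several? Where on the path does the transition state lie? How high is the barrier?

Two conventions are needed on the way. For the energies, barriers are counted from the complex of the two partners; the geometries were optimised in that medium too; unless something else is named they are given in electronic energy, in a conductor-like polarizable continuum model of acetonitrile, at B3LYP-D3(BJ)/ma-def2-SVP (with p functions on hydrogen). For the bonds, by bond order is meant the Wiberg bond order in the IAO basis, by charge the IAO charge.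

On the shape of the path, the calculation finds that the path has a single stage.

Now walk along it from the reactant end, watching the two distances at C7 and their bond orders. At the start of the walk, 1% into the stretch of the path in which the bonds change, the electronic energy at B3LYP-D3(BJ)/ma-def2-SVP (with p functions on hydrogen) in a conductor-like polarizable continuum model of acetonitrile stands at 1.6 kcal/mol above the complex of the two partners; S8-C7 is 3.29 Å long (bond order 0.05), C7-Br2 is 2.06 Å long (0.85).

The next thing to locate is the top of the energy profile. In the calculation, the transition state comes at 30% of the stretch of the path in which the bonds change, and judged by how far the bond changes have come, the transition state is early. The atoms at C7 are placed there as follows: 30% into the stretch of the path in which the bonds change, the electronic energy at B3LYP-D3(BJ)/ma-def2-SVP (with p functions on hydrogen) in a conductor-like polarizable continuum model of acetonitrile stands at 3.4 kcal/mol above the complex of the two partners; S8-C7 is 2.95 Å long (bond order 0.20), C7-Br2 is 2.34 Å long (0.57).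

How far along does each of the two bonds reach the middle of its own change? For the bond to sulfur, S8-C7 is half changed at 55% of the stretch of the path in which the bonds change. For the bond to bromine, C7-Br2 is half changed at 38% of that stretch.

Beyond the top, look once again at the same two distances, now on the product side of the path. There, 75% into the stretch of the path in which the bonds change, the electronic energy at B3LYP-D3(BJ)/ma-def2-SVP (with p functions on hydrogen) in a conductor-like polarizable continuum model of acetonitrile stands at 10.3 kcal/mol below the complex of the two partners; S8-C7 is 2.36 Å long (bond order 0.72), C7-Br2 is 2.88 Å long (0.08).

What remains is the height of the barrier. The path's own level gives a barrier in electronic energy above the complex of the two partners at B3LYP-D3(BJ)/ma-def2-SVP (with p functions on hydrogen) in a conductor-like polarizable continuum model of acetonitrile that comes to 3.4 kcal/mol. A single-point energy on the same geometries yields a barrier in electronic energy above the complex of the two partners at ωB97M-V/def2-TZVP//B3LYP-D3(BJ)/ma-def2-SVP (with p functions on hydrogen) in a conductor-like polarizable continuum model of acetonitrile that comes to 8.2 kcal/mol.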